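Two molecules meet here: the diene `Br[C:4]([CH:1]=[CH2:3])=[CH2:6]` and the aldehyde `c1cc(C[CH:5]=[O:9])ccn1`. The bromine sits on C4, an inner carbon of the diene. C4 has two carbon neighbours: C6, a methylene end joined to it by a double bond, and C1, which carries one hydrogen. C1 is joined by a double bond to C3, the other methylene end. In the aldehyde, C5 is the carbonyl carbon, doubly bonded to O9. C5 also carries one hydrogen and a methylene group, and that methylene group is joined to the pyridine ring opposite its nitrogen.

Which end of the diene goes to which end of the carbonyl group? That question makes the fork. In the meta family, drawn as `Br[C:4]([CH:1]=[CH2:3])=[CH2:6].c1cc(C[CH:5]=[O:9])ccn1>>Br[C:4]1=[CH:1][CH2:3][O:9][C@H:5](Cc2ccncc2)[CH2:6]1`, C6-C5 and C3-O9 form. In the para family, drawn as `Br[C:4]([CH:1]=[CH2:3])=[CH2:6].c1cc(C[CH:5]=[O:9])ccn1>>Br[C:4]1=[CH:1][CH2:3][C@@H:5](Cc2ccncc2)[O:9][CH2:6]1`, C3-C5 and C6-O9 form. On both sides of the fork, C5-O9 drops to a single bond, C4-C1 rises to a double bond, and C4-C6 and C1-C3 drop to single bonds. Either way the product holds a ring of six atoms, with the bromine still on C4. Each family comes as an endo and an exo path with the same bonds, which gives the four names exo meta, endo meta, endo para and exo para.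

The forecaster reasoned that the bromine on C4 would be a weak donor through its lone pair and that C6 would carry the larger share of nucleophilic character. It reasoned that C5 would be the electrophilic site and that the meta family would be the best match, with C6 on C5 and C3 on O9. The forecaster expected that both para paths would sit higher, with C3 as the poorer nucleophile on C5. Within each family the forecaster expected that endo would edge out exo. The forecaster reasoned that the pyridine ring would gain attractive contact over the diene in the endo arrangement. The split between the families should be the larger effect.

Energies are given in electronic energy at ωB97M-V/def2-TZVP//B3LYP-D3(BJ)/def2-SVP in the gas phase and a barrier is counted from the separated molecules, unless something else is named. The blind forecast that the barriers would rise in the order the endo meta path, the exo meta path, the endo para path and the exo para path holds as far as the calculation tells them apart: in rising order of the barrier in electronic energy above the separated molecules at ωB97M-V/def2-TZVP//B3LYP-D3(BJ)/def2-SVP in the gas phase: the endo meta path, 23.1 kcal/mol, and the exo meta path, 23.1 kcal/mol, about the same; the endo para path, 24.2 kcal/mol; the exo para path, 25.4 kcal/mol.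

What do the saddle points look like? At each transition state the reacting atoms form a ring of six atoms, endo or exo as the name of the path says. The bond orders are of Wiberg's kind, in the IAO basis, at B3LYP-D3(BJ)/def2-SVP.

Take the exo meta path, where C6-C5 and C3-O9 are the new bonds. Its optimised structure has C6-C5 at 2.03 Å and C3-O9 at 2.07 Å at the transition state of the exo meta path. Here C6-C5 has covered 49% of the way to its product bond order, and C3-O9 has covered 34% of the way to its product bond order.

The endo meta path makes the same two bonds. In the calculation its saddle point has C6-C5 at 2.08 Å and C3-O9 at 2.01 Å at the transition state of the endo meta path. For this structure, C6-C5 has covered 46% of the way to its product bond order, and C3-O9 has covered 36% of the way to its product bond order.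

In the para family the new bonds are C3-C5 and C6-O9. The endo para path comes to C3-C5 at 2.04 Å and C6-O9 at 2.00 Å at the transition state of the endo para path. On this path C3-C5 has covered 47% of the way to its product bond order, and C6-O9 has covered 39% of the way to its product bond order.

The exo para path makes the same two bonds and shows C3-C5 at 2.06 Å and C6-O9 at 2.02 Å at the transition state of the exo para path. Its bond orders tell the same kind of thing: C3-C5 has covered 46% of the way to its product bond order, and C6-O9 has covered 37% of the way to its product bond order. The transition state is central in all four paths.

How do the barriers compare when the same four structures are taken at the method that built them? That reading starts with a barrier of 17.1 kcal/mol in electronic energy above the separated molecules at B3LYP-D3(BJ)/def2-SVP in the gas phase on the exo meta path. Beside it stands a barrier of 16.9 kcal/mol in electronic energy above the separated molecules at B3LYP-D3(BJ)/def2-SVP in the gas phase on the endo meta path. The para family has a barrier of 18.2 kcal/mol in electronic energy above the separated molecules at B3LYP-D3(BJ)/def2-SVP in the gas phase on the endo para path. Its other member has a barrier of 19.4 kcal/mol in electronic energy above the separated molecules at B3LYP-D3(BJ)/def2-SVP in the gas phase on the exo para path.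

Back at the level of the common zero, what separates the paths? Within the meta family, the barrier in electronic energy above the separated molecules at ωB97M-V/def2-TZVP//B3LYP-D3(BJ)/def2-SVP in the gas phase of the exo meta path and that of the endo meta path lie 0.0 kcal/mol apart, which counts as about the same. The exo meta path and the endo meta path lie too close to name a winner.

Across the fork, the barrier in electronic energy above the separated molecules at ωB97M-V/def2-TZVP//B3LYP-D3(BJ)/def2-SVP in the gas phase of the endo para path lies 1.1 kcal/mol above that of the exo meta path. For the two exo paths, the barrier in electronic energy above the separated molecules at ωB97M-V/def2-TZVP//B3LYP-D3(BJ)/def2-SVP in the gas phase of the exo meta path lies 2.3 kcal/mol below that of the exo para path. The whole series spans a range of 2.3 kcal/mol between the lowest and the highest value of the barrier in electronic energy above the separated molecules at ωB97M-V/def2-TZVP//B3LYP-D3(BJ)/def2-SVP in the gas phase in the series.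

The products remain. In rising order of the reaction energy in electronic energy between the separate, relaxed molecules of the two sides at ωB97M-V/def2-TZVP//B3LYP-D3(BJ)/def2-SVP in the gas phase: the endo meta path, -30.4 kcal/mol, and the exo meta path, -30.4 kcal/mol, and the endo para path, -30.0 kcal/mol, and the exo para path, -30.0 kcal/mol, about the same.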